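`NC(=O)[C@H]1C[C@H:8]2[CH:2]=[CH:5][C@@H:4]1[C:1](=O)[O:9]2`

Notes on this one, for later. C4 carries the lactone carbonyl carbon C1, and one ring neighbour of C4 bears the carboxamide group. C8 carries the lactone oxygen O9, and its saturated neighbour is a ring methylene. C2 and C5 share the double bond that links C8 to C4. So a carbocycle of six atoms is bridged across C4 and C8 by the two-atom link of C1 and O9.

The step as drawn: `NC(=O)[C@H]1C[C@H:8]2[CH:2]=[CH:5][C@@H:4]1[C:1](=O)[O:9]2>>O=[C:1]=[O:9].NC(=O)[C@H]1C[CH:8]=[CH:2][CH:5]=[CH:4]1`

As drawn, from left to right, this step is a retro-Diels-Alder loss of carbon dioxide from the bicyclic adduct of a 2-pyrone and an alkene.

Reading the drawing: C4-C1 and C8-O9 break, so C1 and O9 leave as carbon dioxide. O9-C1 rises to a double bond. C4-C5 and C2-C8 each rise to a double bond, and C5-C2 drops to a single bond.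

The forecaster pictured a single concerted event for the two bridge bonds, so it expected a path with one stage. The forecaster reasoned that C8-O9 was the weaker and more polar bond. The carbonyl on C1 should help as O9 pulled away. The alkene next to C8 should ease that loosening too. The forecaster expected C8-O9 to change before C4-C1. The forecaster reasoned that a modestly downhill step should put the transition state midway along the path. The forecaster judged the barrier from thermal loss of carbon dioxide in bicyclic lactones of this kind. The amide on its saturated carbon should alter that value only slightly.

Now the path. Here the level is B3LYP-D3(BJ)/def2-SVP in the gas phase, energies are told in electronic energy and a barrier is measured from the minimum at the reactant end of the path, save where something else is named. Also, by bond order is meant the Wiberg bond order in the IAO basis.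

Look at C4-C1 and C8-O9 on the climb: once 51% of the stretch of the path in which the bonds change lies behind, the electronic energy at B3LYP-D3(BJ)/def2-SVP in the gas phase has come to 30.3 kcal/mol above the minimum at the reactant end of the path; C4-C1 measures 1.76 Å (bond order 0.62), C8-O9 measures 2.21 Å (0.27).

Where does the transition state lie? The transition state comes at 52% of the stretch of the path in which the bonds change.

How high is the climb? It comes out as a barrier that comes to 37.4 kcal/mol above the minimum at the reactant end of the path, in electronic energy at ωB97M-V/def2-TZVP//B3LYP-D3(BJ)/def2-SVP in the gas phase. The path's own figure is a barrier that comes to 30.4 kcal/mol above the minimum at the reactant end of the path, in electronic energy at B3LYP-D3(BJ)/def2-SVP in the gas phase. The blind forecast of 33.0 kcal/mol for the barrier in electronic energy above the minimum at the reactant end of the path at B3LYP-D3(BJ)/def2-SVP in the gas phase lies 2.6 kcal/mol over the calculated value.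

Its position: the blind forecast that the transition state would be central holds: the two breaking bonds have made 54% of their change in bond order at the transition state, on average: by that measure (under 40% early, over 60% late) it is central; where it lies on the way, in per cent of the stretch, is another measure.

Do C8-O9 and C4-C1 change together or one after the other? The blind forecast that C8-O9 would change before C4-C1 along the path holds: along the path C8-O9 changes before C4-C1. C8-O9 reaches half of its change at 38% of the stretch of the path in which the bonds change, and C4-C1 reaches half of its change at 61% of that stretch.

The blind forecast that the path would run in one stage holds: the path has a single stage.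

Back to C4-C1 and C8-O9, now on the far side of the saddle point: once 77% of the stretch of the path in which the bonds change lies behind, the electronic energy at B3LYP-D3(BJ)/def2-SVP in the gas phase has come to 22.7 kcal/mol above the minimum at the reactant end of the path; C4-C1 measures 2.08 Å (bond order 0.25), C8-O9 measures 2.40 Å (0.06).

From the point at 77% of that stretch the energy has 30.7 kcal/mol yet to fall to the minimum at the product end of the path.

The step as a whole has a reaction energy of -8.0 kcal/mol between the minima at the two ends of the path, in electronic energy at B3LYP-D3(BJ)/def2-SVP in the gas phase.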